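As drawn in `C[C@@H:4]1[N:3]=[N:8][CH2:9][CH:2]=[C:5]1Oc1ccccc1>>C/[CH:4]=[C:5](\Oc1ccccc1)[CH:2]=[CH2:9].[N:3]#[N:8]`, C4 carries a methyl group and one hydrogen and is a stereogenic centre; its neighbour C5 carries a phenoxy group through oxygen, while C2 carries one hydrogen and C9 two. The reactant is a six-membered ring of four carbon atoms and two adjacent nitrogen atoms, with one nitrogen-nitrogen double bond and one carbon-carbon double bond. N3 is joined to C4 and N8 to C9, and the carbon-carbon double bond of the ring lies between C2 and C5. In the reaction the ring opens at both nitrogen ends: C4-N3 breaks and C9-N8 breaks, and the two nitrogen atoms leave as dinitrogen, in which N8-N3 rises to a triple bond. The carbon chain left behind is an open diene: C4-C5 rises to a double bond, C2-C9 rises to a double bond, and C5-C2 drops to a single bond. The new double bond at C4 is drawn with its methyl group on the same side as the phenoxy group on C5, and C9 is now a methylene end. 48 reactions that we have computed ourselves make up a card (the numbers of one class's reactions, counted together) of this reaction's class: each is, as drawn, a retro-Diels-Alder loss of dinitrogen from a 3,6-dihydropyridazine to a diene; they all start from a 3,6-dihydropyridazine with groups beside nitrogen and on the double bond; where a reaction has more than one path, the card counts the one that forms the new stereogenic double bond in the (Z) form. The level is ωB97M-V/def2-TZVP//B3LYP-D3(BJ)/def2-SVP in the gas phase, the energies are electronic, and a barrier counts from the minimum at the reactant end of the path. The card's median barrier is 14.0 kcal/mol, and eight of ten of its barriers lie between 11.0 kcal/mol and 16.7 kcal/mol. The card checks itself: one member is left out and estimated by the median of the rest, and so each in turn; the mean miss is 2.1 kcal/mol, and 40% of the members are met within two kcal/mol. The card's estimate for this reaction, made without it, comes to 14.0 kcal/mol. 11.4 kcal/mol is the barrier from this reaction's own calculation. Of the card's barriers eight in ten fill a range, and this one lies inside it. 2.6 kcal/mol too high: so the estimate came out, a miss about as large as the card's mean error of 2.1 kcal/mol. For the two breaking bonds the card keeps two counts: one of the shorter and one of the longer in each reaction; at the saddle point, the card has the shorter breaking bond (C9-N8 here) between 1.71 Å and 1.84 Å in eight of ten reactions and estimates 1.80 Å; calculated: 1.78 Å; the card has the longer breaking bond (C4-N3 here) between 1.85 Å and 1.97 Å in eight of ten reactions and estimates 1.88 Å; calculated: 1.87 Å.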